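A: Start with the groups around the reacting atoms in `CS[C:4](=[S:5])[O:8][c:9]1ccccc1C(F)(F)F>>CS[C:4]([S:5][c:9]1ccccc1C(F)(F)F)=[O:8]`. C9 is a ring carbon bonded to O8, and the ring carbon next to it carries the trifluoromethyl group. C4 carries O8, S5 and a methylthio group.

B: And what has to change between the two sides?

A: C9-S5 forms and C9-O8 breaks. O8-C4 rises to a double bond and C4-S5 drops to a single bond. The methylthio group stands on C4 on both sides, and the trifluoromethyl group keeps its ring position. The step drawn here, read from left to right, is a 1,3 shift of an aryl group from oxygen to sulfur in O-aryl thiono compounds.

B: The ring carbon has to pass from one atom to another. Is there a stop on the way, and how long are the two bonds at the top of the pass?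

A: The path has a single stage. The saddle point has a single imaginary frequency of 554i cm-1. Its optimised structure shows 2.28 Å for C9-S5 and 1.84 Å for C9-O8 at the transition state. The ends of the path have C9-O8 at 1.38 Å at the reactant end of the path and C9-S5 at 1.79 Å at the product end of the path.

B: Where does that put the saddle point between the two ends of the path, and has one of the two bonds come further than the other?

A: The charges are IAO charges and the bond orders are of Wiberg's kind, in the IAO basis, at B3LYP-D3(BJ)/def2-SVP. C9-S5 has covered 54% of the way to its product bond order at the transition state, and C9-O8 has covered 53% of the way to its product bond order. C9-S5 and C9-O8 are about equally far along at the transition state, and the calculation has a synchronicity of 0.99 at the transition state. The saddle point is central.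

B: Now the two atoms between which the aryl group travels. Which of them gives up electrons on the way from the reactant to the saddle point, S5 or O8?

A: The calculation starts from S5 with a charge of -0.14 e at the reactant end of the path and O8 with a charge of -0.29 e. Next come S5 with a charge of -0.01 e at the transition state and O8 with a charge of -0.36 e.

B: How high is the barrier for all of this?

A: Here the level is PBE0-D3(BJ)/def2-TZVP//B3LYP-D3(BJ)/def2-SVP in the gas phase, energies are told in enthalpy and a barrier is measured from the minimum at the reactant end of the path, save where something else is named. For the step as drawn, the calculation gives a barrier that comes to 36.5 kcal/mol in enthalpy above the minimum at the reactant end of the path at PBE0-D3(BJ)/def2-TZVP//B3LYP-D3(BJ)/def2-SVP in the gas phase.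

B: And with a continuum model placed around the molecule?

A: The barrier, counted from the reactant at its lowest located minimum, moves by 0.7 kcal/mol on the way from the gas phase into the SMD (solvation model based on density) continuum model of acetonitrile, at B3LYP-D3(BJ)/def2-SVP, in electronic energy: the two values count as about the same.

B: Where does the step end, with the aryl group on S5 and O8 on C4 as the carbonyl oxygen?

A: The path closes with a reaction energy that comes to -14.2 kcal/mol in enthalpy between the minima at the two ends of the path at PBE0-D3(BJ)/def2-TZVP//B3LYP-D3(BJ)/def2-SVP in the gas phase.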